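The forecaster thought first of an open chain that would be knitted into a three-membered ring ketone while a vinyl group is handed over. What I can read off the drawing myself: the reactant is `C=[CH:9][C:7](=O)C/[C:6](C)=[CH:3]/N` and the product is `C=[CH:9][CH:3](N)[C:6]1(C)C[C:7]1=O`. C7 is the carbonyl carbon and C9 is the inner carbon of the vinyl group. C6 carries the methyl group and C3 carries the amino group. Going from one drawing to the other, C7-C6 forms, which closes the three-membered ring. C3-C9 forms as well. C7-C9 breaks. C6-C3, drawn double in the reactant, drops to a single bond. The four labelled atoms make a ring of four at the saddle point.

Now the reasoning, kept short. The forecaster reasoned that the amino group would make C6 eager to attack C7, and that it would steady positive character on C3 as the vinyl group arrives. The forecaster held that the carbonyl oxygen would take up negative charge. Against this, the forecaster argued that the product should be costly, since the conjugation on both sides would be given up, a small ring ketone with a quaternary carbon would be made and a whole carbon-carbon bond would be cut. The barrier was expected to exceed that of ordinary pericyclic shifts. The forecaster inferred that a high-lying product should pull the transition state toward itself, so it guessed a late one. The new ring bond was expected to be well developed there, and the breaking bond was expected to be stretched and somewhat longer than the forming one.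

On to the saddle point itself, geometry before energy. The calculation gives lengths of 1.57 Å for C7-C6 and 1.92 Å for C3-C9 and 1.88 Å for C7-C9 at the transition state. Note for later use of the words: by bond order is meant the Wiberg bond order in the IAO basis, by charge the IAO charge, at B3LYP-D3(BJ)/def2-SVP on the data set's geometries. For the ring bond the calculation gives C7-C6 with a bond order of 0.73 at the transition state, and for the vinyl carbon's new partner C3-C9 with a bond order of 0.51. The bond being given up appears as C7-C9 with a bond order of 0.48, and the former double bond as C6-C3 with a bond order of 1.04. On how far each has come: C7-C6 stands at 76% of its change in bond order, and C3-C9 stands at 51% of its change in bond order. For the third bond, C7-C9 stands at 53% of its change in bond order. Comparing the ring bond with the other two: at the transition state, C7-C6 is further along than C3-C9, and C7-C6 is further along than C7-C9 at the transition state. As an overall figure, on average the three forming and breaking bonds stand at 60% of their change in bond order at the transition state. The charges from the calculation are a charge of 0.35 e on C7 and a charge of -0.22 e on C9.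

Energies next, and the convention has to be written down once: energies are given in electronic energy at B3LYP-D3/TZVP in the gas phase, unless something else is named, and a barrier is counted from the reactant as the data set optimised it on its own. The energies are the RGD1 data set's own, at B3LYP-D3/TZVP; the set assigned the saddle point to this reaction with a trained classifier and reports no path followed from it at a DFT level; bond orders and charges are ours, at B3LYP-D3(BJ)/def2-SVP on the data set's geometries. The calculation gives a barrier of 84.9 kcal/mol in electronic energy at B3LYP-D3/TZVP in the gas phase (above the reactant as the data set optimised it on its own). Between the two sides it gives a reaction energy of 30.5 kcal/mol in electronic energy at B3LYP-D3/TZVP in the gas phase (between the molecules of the two sides, each as the data set optimised it on its own). For the way back it gives a reverse barrier of 54.4 kcal/mol in electronic energy at B3LYP-D3/TZVP in the gas phase (above the product as the data set optimised it on its own).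

Verdicts, item by item. On the height of the climb: the blind forecast of 48.0 kcal/mol for the barrier in electronic energy at B3LYP-D3/TZVP in the gas phase (above the reactant as the data set optimised it on its own) came out 36.9 kcal/mol too low. On the ring bond: the blind forecast of 1.98 Å for C7-C6 at the transition state came out 0.41 Å too long. On the bond to the vinyl carbon that is given up: the forecast of 2.10 Å for C7-C9 came out 0.22 Å too long. On where the saddle point sits: the blind forecast that the transition state would be late holds: this is a late transition state.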